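Exam question: for `CC=[C:2]=[O:8].CO[C:4](C)=[C:6]=O>>C/C=[C:2]1/[O:8][C:6](=O)[C@@:4]1(C)OC`, where does the transition state lie, how high is the barrier, and do the two new bonds change together or one after the other?

In `CC=[C:2]=[O:8]`, C2 is the central carbon of the ketene unit: it is doubly bonded to O8 and to a carbon that bears one methyl group and one hydrogen. In `CO[C:4](C)=[C:6]=O`, C4 is the outer carbon of the ketene unit and bears a methoxy group and a methyl group. Next to it stands C6, which is doubly bonded to C4 and to an oxygen without a label. The methoxy group thus sits directly on a reacting atom, while the other methyl group sits on the carbon next to C2. Neither reactant holds a ring. The drawn product `C/C=[C:2]1/[O:8][C:6](=O)[C@@:4]1(C)OC` holds one ring of four atoms. Reading across the arrow, two bonds form, C4-C2 and C6-O8. C4-C6 drops to a single bond, and C2-O8 drops to a single bond. C4 then carries four groups: the methoxy group, the methyl group, C2 and C6. C2 keeps its double bond to the carbon with the methyl group, and C6 keeps its double bond to the unlabelled oxygen.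

The step drawn here, read from left to right, is a [2+2] cycloaddition of two ketenes to a 4-alkylidene beta-lactone (the diketene type).

From these structures the forecaster mistakenly credited the methoxy and methyl groups with making C4 a strongly nucleophilic terminus; C4 is the nucleophilic end because of donation from the ketene oxygen on C6. The forecaster reasoned that C4 would attack the electrophilic C2 and that C6-O8 would form much later. The forecaster mistakenly thought that the methoxy oxygen would stabilize developing positive character at C6; that oxygen sits on C4 and loses its conjugation with C6 as C4 becomes saturated. On these premises the forecaster argued that the methoxy group would speed the carbon-carbon bond formation and that this event would dominate the barrier. The forecaster pictured a fairly advanced carbon-carbon bond and a carbon-oxygen bond barely begun at the transition state, and it judged that transition state central overall. The forecaster concluded that the carbon-carbon bond would be largely made before the carbon-oxygen bond began, and it expected the path to run in two stages through the single transition state.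

Now to the calculation. In what follows, energies are given in electronic energy at B3LYP-D3(BJ)/def2-SVP in the gas phase, unless something else is named, and a barrier is counted from the complex of the two partners. For the changing bonds, charges are IAO charges and bond orders are Wiberg bond orders in the IAO basis.

The distances to watch are those between C4 and C2 and between C6 and O8, the two pairs of atoms that stand apart in the reactants. The place to begin is the opening of the stretch in which these bonds change. 2% into the stretch of the path in which the bonds change, the electronic energy at B3LYP-D3(BJ)/def2-SVP in the gas phase stands at 11.6 kcal/mol above the complex of the two partners; C4-C2 is 2.50 Å long (bond order 0.08), C6-O8 is 2.54 Å long (0.03).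

Where on this stretch does the transition state lie, and how do the same two pairs of atoms stand there? The transition state lies at 30% of the stretch of the path in which the bonds change. 30% into the stretch of the path in which the bonds change, the electronic energy at B3LYP-D3(BJ)/def2-SVP in the gas phase stands at 18.7 kcal/mol above the complex of the two partners; C4-C2 is 2.09 Å long (bond order 0.33), C6-O8 is 2.23 Å long (0.17). C4-C2 is further along than C6-O8 at the transition state. As for the position of the saddle point, the blind forecast that the transition state would be central does not hold: judged by how far the bond changes have come, the transition state is early.

What does the climb to that point cost? The calculation finds a barrier of 18.7 kcal/mol in electronic energy above the complex of the two partners at B3LYP-D3(BJ)/def2-SVP in the gas phase. Beside it stands a barrier of 20.5 kcal/mol in electronic energy above the complex of the two partners at ωB97M-V/def2-TZVP//B3LYP-D3(BJ)/def2-SVP in the gas phase. On the height of the climb, the blind forecast of 22.0 kcal/mol for the barrier in electronic energy above the complex of the two partners at B3LYP-D3(BJ)/def2-SVP in the gas phase was 3.3 kcal/mol too high.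

The next matter is the two new bonds across the whole stretch: how do they compare in timing? C4-C2 reaches half of its change at 40% of the stretch of the path in which the bonds change, and C6-O8 reaches half of its change at 59% of that stretch. For the sequence of the two bonds, the blind forecast that C4-C2 would change before C6-O8 along the path holds: along the path C6-O8 lags behind C4-C2. The forecast that the path would run in two stages does not hold: the path runs in one stage.

The last point to read lies at the close of the stretch, with the same two distances to look at. 100% into the stretch of the path in which the bonds change, the electronic energy at B3LYP-D3(BJ)/def2-SVP in the gas phase stands at 23.9 kcal/mol below the complex of the two partners; C4-C2 is 1.54 Å long (bond order 0.91), C6-O8 is 1.41 Å long (0.94). The point at 100% of that stretch is not the path's end: its energy stands 11.6 kcal/mol above the minimum at the product end of the path. The step has a reaction energy in electronic energy between the minima at the two ends of the path at B3LYP-D3(BJ)/def2-SVP in the gas phase that comes to -35.5 kcal/mol.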